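`O=c1o[cH:7][cH:4][cH:2][cH:8]1.COB(OC)/[CH:1]=[CH:3]/C>>COB(OC)[C@@H:1]1[C@H:8]2C(=O)O[C@H:7]([CH:4]=[CH:2]2)[C@H:3]1C`

`O=c1o[cH:7][cH:4][cH:2][cH:8]1.C/[CH:1]=[CH:3]/C>>C[C@@H:1]1[C@H:8]2C(=O)O[C@H:7]([CH:4]=[CH:2]2)[C@H:3]1C`

One class holds both reactions shown: taken from left to right as drawn, either one is a Diels-Alder reaction of a 2-pyrone with an alkene.

Both reactions start from the same pyrone, and in both the alkene carries a methyl group on C3. The left-hand side of each reaction holds two separate molecules. One is the pyrone, whose ring runs C7, C4, C2, C8 from the ring oxygen round to the carbonyl carbon. The other is the alkene, with its double bond between C1 and C3. The right-hand side of each reaction holds one molecule, a bicyclic lactone: a six-membered carbocycle spanned by the ester unit as a bridge.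

The right-hand side has two bonds that the left-hand side lacks, C8-C1 and C7-C3, and this pair is the same in both members. C1-C3 drops to a single bond, C8-C2 and C4-C7 each drop to a single bond, and C2-C4 rises to a double bond. No link between two atoms is lost outright.

The one group changed stands on C1: a dimethoxyboryl group, attached through boron, in the dimethoxyboryl member, and a methyl group in the methyl member. On the left-hand side C1 is an alkene carbon. On the right-hand side C1 is a ring carbon bonded to C8 and C3. On both sides, then, the group stands directly on an atom whose bonds change.

The four reaction energies are electronic energies, computed for the gas phase; structures are not part of the comparison: reactants and products are those optimised at B3LYP-D3(BJ)/def2-SVP for both levels; two reaction energies within 1.0 kcal/mol of each other are too close to call; otherwise the more negative one is named as the lower; one definition serves both members: right-hand side less left-hand side, taken between the separate, relaxed molecules of the two sides.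

The dimethoxyboryl member has a reaction energy of -22.8 kcal/mol at B3LYP-D3(BJ)/def2-SVP, the methyl member one of -25.1 kcal/mol; the two differ by 2.3 kcal/mol, with the methyl member the lower.

At B3LYP-D3(BJ)/def2-TZVP the reaction energy of the dimethoxyboryl member is -15.9 kcal/mol and that of the methyl member -18.7 kcal/mol: the methyl member is lower in reaction energy by 2.8 kcal/mol.

The difference, the methyl member's reaction energy less the dimethoxyboryl member's, is what a formal exchange would cost or give: the methyl member's reaction forwards together with the dimethoxyboryl member's backwards.

From B3LYP-D3(BJ)/def2-SVP to B3LYP-D3(BJ)/def2-TZVP, +6.9 kcal/mol is the shift of the dimethoxyboryl member's reaction energy and +6.4 kcal/mol that of the methyl member's; that takes the difference from -2.3 kcal/mol to -2.8 kcal/mol: a change of 0.5 kcal/mol.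

Within the class (178 counted pairs from 125 reactions), one reaction energy shifts by 6.5 kcal/mol and a pair's difference by 0.4 kcal/mol (median sizes); in eight pairs out of ten the difference changes by 0.8 kcal/mol at most; for the 124 pairs that can be ranked at B3LYP-D3(BJ)/def2-SVP, the ranking at B3LYP-D3(BJ)/def2-TZVP is the same in 114, reversed in none and too close to call in 10; that count includes this pair.

Looking ahead to the next pair of this class, the difference at B3LYP-D3(BJ)/def2-SVP serves as the estimate at B3LYP-D3(BJ)/def2-TZVP, to within 0.8 kcal/mol eight times out of ten; the ranking is kept in 114 of 124 ranked pairs; one reaction energy alone shifts by 6.5 kcal/mol in the median, at least double the 0.4 kcal/mol of a difference; the counts compare one setting with the other and give no verdict on either level.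

This pair: a change of 0.5 kcal/mol in the difference, within the 0.8 kcal/mol that covers eight pairs in ten; the methyl member stays the lower member, at B3LYP-D3(BJ)/def2-SVP and at B3LYP-D3(BJ)/def2-TZVP.

How often such an estimate holds was counted on some computed cases of the class; for further cases it may hold less often.

The reaction energies are better taken from ωB97M-V/def2-TZVP, which on the same geometries gives -27.6 kcal/mol for the dimethoxyboryl member and -30.3 kcal/mol for the methyl member.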